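The bonds to be made in `C/[N:2]=[CH:3]/[CH:7]=[C:9]=N>>C[N:2]1[CH:7]2[C:9](=N)[CH:3]12` are C3-C9 and C7-N2, and the bonds to be reduced are C7-C9 and C3-N2, each drawn double on the left and single on the right. What changes in this step is this: a carbon-carbon bond forms, a carbon-nitrogen bond forms, a carbon-carbon double bond becomes a single bond and a carbon-nitrogen double bond becomes a single bond; the class of this step holds steps that start from one molecule, taken from a public data set and computed anew, that share one pattern of such changes with it. The class takes in which changing bonds share an atom and leaves out all else in a structure; in size the members go up to 9 non-hydrogen atoms.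

The reactant is an open chain of six heavy atoms with no ring and no drawn charge. A methyl group stands on N2, a double bond links N2 to C3, a single bond links C3 to C7, and a cumulated run follows, with C7 double-bonded to C9 and C9 double-bonded to a terminal nitrogen that bears one hydrogen. C3 and C7 each carry one hydrogen, C9 carries none, and the methyl group and C7 are drawn trans across the double bond from N2 to C3.

The product is bicyclic: two three-membered rings, one of N2, C3 and C7 and the other of C3, C7 and C9, share the C3-C7 bond. N2 now bears the methyl group and two ring bonds. C3 and C7 each bear one hydrogen and three ring bonds, and C9 bears two ring bonds and its double bond to the exocyclic nitrogen.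

On geometries from B3LYP-D3(BJ)/def2-SVP throughout: electronic energies in the gas phase, with barriers from the minimum at the reactant end of the path. Between B3LYP/def2-SVP and B3LYP-D3(BJ)/def2-SVP this step's barrier moves by -0.6 kcal/mol: from 79.2 kcal/mol to 78.6 kcal/mol. Its class, 91 steps computed alike, has a median of -0.4 kcal/mol for that change, with eight of ten from -1.6 kcal/mol to +0.5 kcal/mol: this step lies inside that span. A small median move, -0.4 kcal/mol: the allowance is what to mind; for a next step of this class computed alike, add the class's median to its barrier at B3LYP/def2-SVP and allow 1.2 kcal/mol either way for the barrier at B3LYP-D3(BJ)/def2-SVP: eight of ten or more of the counted steps lay inside. For this step the sum of 79.2 kcal/mol and the median is 78.8 kcal/mol; the barrier at B3LYP-D3(BJ)/def2-SVP is 78.6 kcal/mol, 0.2 kcal/mol away, within the allowance; without the median the distance is 0.6 kcal/mol. This step is one of the 91 steps counted.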